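This case starts at the reactant end of the path, with every bond in place as drawn: `[H]/N=[C:8](\C[C:9](=O)[NH:5]C)[C:4]#C`. Two carbons of the chain matter here. C8 is the imine carbon: it is double-bonded to the nitrogen that carries the hydrogen, and it holds the ethynyl group through C4. C9 is the amide carbonyl carbon: it carries the oxygen and, through N5, the methylamino group. A single methylene carbon links C8 to C9.

The structure on the other side of the arrow is `[H]/N=[C:8](\C[C:9](=O)[C:4]#C)[NH:5]C`. There the two groups have traded places: N5 stands on C8 and C4 stands on C9, while the methylene link and the carbonyl oxygen stay where they were. C9-C4 forms and N5-C8 forms; C8-C4 breaks and N5-C9 breaks. The reacting atoms C4, C8, N5 and C9 make up a ring of four atoms at the transition state. The drawing settles which bonds are involved. It leaves open where along the path the highest point comes and in what sequence the four changes run.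

Unless something else is named, an energy here is an electronic energy at B3LYP-D3(BJ)/def2-SVP in the gas phase, and a barrier is counted from the minimum at the reactant end of the path. Bond orders are Wiberg bond orders in the IAO basis.

N5 and C8 are the atoms to look at on the calculated path: at 25% of the stretch of the path in which the bonds change the electronic energy at B3LYP-D3(BJ)/def2-SVP in the gas phase is 80.6 kcal/mol above the minimum at the reactant end of the path, with C9-C4 at 2.61 Å (bond order 0.01), N5-C8 at 1.64 Å (0.67), C8-C4 at 1.57 Å (0.88), N5-C9 at 1.53 Å (0.83).

Do N5-C8, C8-C4, N5-C9 and C9-C4 change together or one after the other? Along the path N5-C8 changes before C8-C4, and along the path C8-C4 changes before C9-C4. For the bonds at N5, along the path N5-C8 changes before N5-C9. Along the path C9-C4 lags behind N5-C8, and along the path N5-C9 and C9-C4 change together. Along the path the bonds change in one stage.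

Where does the transition state lie? The transition state lies at 43% of the stretch of the path in which the bonds change. And how far have the bonds changed there? The four forming and breaking bonds have made 45% of their change in bond order at the transition state, on average: by that measure (under 40% early, over 60% late) it is central; where it lies on the way, in per cent of the stretch, is another measure.

How high does the path reach at that point? The computed profile has a 91.4 kcal/mol barrier in electronic energy above the minimum at the reactant end of the path at B3LYP-D3(BJ)/def2-SVP in the gas phase. Beside it stands an 89.1 kcal/mol barrier in electronic energy above the minimum at the reactant end of the path at ωB97M-V/def2-TZVP//B3LYP-D3(BJ)/def2-SVP in the gas phase.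

Which of the two new bonds has come further at the transition state? N5-C8 is further along than C9-C4 at the transition state. And how do the two bonds at N5 compare? At the transition state, N5-C9 is less advanced than N5-C8. How does the new bond to C4 stand against the two that are breaking? At the transition state, C9-C4 is less advanced than C8-C4, and at the transition state, C9-C4 is less advanced than N5-C9.

Now C9 and C4 are the atoms to look at: at 50% of the stretch of the path in which the bonds change the electronic energy at B3LYP-D3(BJ)/def2-SVP in the gas phase is 89.9 kcal/mol above the minimum at the reactant end of the path, with C9-C4 at 2.32 Å (bond order 0.23), N5-C8 at 1.53 Å (0.84), C8-C4 at 2.20 Å (0.23), N5-C9 at 1.60 Å (0.73).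

The point at 50% of that stretch is not the path's end: its energy stands 82.7 kcal/mol above the minimum at the product end of the path. The calculation gives a reaction energy of 7.2 kcal/mol in electronic energy between the minima at the two ends of the path at B3LYP-D3(BJ)/def2-SVP in the gas phase.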